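Let us begin with what is drawn on the board, before any number. One partner is `O=[N+]([O-])/[CH:7]=[CH:2]/[CH:6]=[CH2:9]`. The nitro group sits on C7, C7 is joined to C2 by a double bond, C2 is joined to C6, and C6 is joined to the methylene end C9 by a second double bond. The other partner is `Fc1c(F)c(F)c(C[CH:3]=[O:1])c(F)c1F`. Its aldehyde carbon C3 holds the oxygen O1 by a double bond, and next to C3 stands a methylene group that carries a pentafluorophenyl ring. Our chain of four carbons has two different ends: C7 bears the nitro group, and C9 bears only hydrogens. The carbonyl has two different ends as well, a carbon and an oxygen.

Now the fork. Two bonds form on every path, and the reacting atoms form a ring of six atoms at the transition state. One way of joining the partners runs `O=[N+]([O-])/[CH:7]=[CH:2]/[CH:6]=[CH2:9].Fc1c(F)c(F)c(C[CH:3]=[O:1])c(F)c1F>>O=[N+]([O-])[C@H:7]1[CH:2]=[CH:6][CH2:9][C@@H:3](Cc2c(F)c(F)c(F)c(F)c2F)[O:1]1`. In this meta connection C9-C3 forms and C7-O1 forms. The ortho connection runs `O=[N+]([O-])/[CH:7]=[CH:2]/[CH:6]=[CH2:9].Fc1c(F)c(F)c(C[CH:3]=[O:1])c(F)c1F>>O=[N+]([O-])[C@H:7]1[CH:2]=[CH:6][CH2:9][O:1][C@H:3]1Cc1c(F)c(F)c(F)c(F)c1F`. There C7-C3 forms and C9-O1 forms. In both connections C3-O1 drops to a single bond, C9-C6 and C2-C7 each drop to a single bond, and C6-C2 rises to a double bond. Each connection comes in two shapes, endo and exo, and that gives us four paths: endo meta, endo ortho, exo meta and exo ortho. The endo meta product is `O=[N+]([O-])[C@H:7]1[CH:2]=[CH:6][CH2:9][C@@H:3](Cc2c(F)c(F)c(F)c(F)c2F)[O:1]1` and the exo meta product is `O=[N+]([O-])[C@@H:7]1[CH:2]=[CH:6][CH2:9][C@@H:3](Cc2c(F)c(F)c(F)c(F)c2F)[O:1]1`; as drawn, the two differ in their configuration at C7.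

From these structures alone, what should the order of the four barriers be? The forecaster reasoned that the nitro group on C7 would make the chain strongly electron poor. It reasoned that the carbonyl oxygen would be the electron-rich end of its partner and the carbonyl carbon the electron-poor end. The forecaster argued that O1 should therefore bond to C9 and C3 to C7 beside the nitro group. The meta connection would then be a mismatch, and both ortho paths should lie clearly below both meta paths. The forecaster thought that the endo shape would help the ortho pair through close contacts with the pentafluorophenyl ring, so endo ortho should come lowest and exo ortho next. Among the meta pair it reasoned that endo would add nothing to compensate, and it judged that exo meta would come below endo meta.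

The setting, unless another is named: electronic energy, ωB97M-V/def2-TZVP//B3LYP-D3(BJ)/def2-SVP, the gas phase, with a barrier measured from the separated molecules. On the order of the four barriers, the blind forecast that the barriers would rise in the order the endo ortho path, the exo ortho path, the exo meta path and the endo meta path does not hold: in rising order of the barrier in electronic energy above the separated molecules at ωB97M-V/def2-TZVP//B3LYP-D3(BJ)/def2-SVP in the gas phase: the endo ortho path, 21.6 kcal/mol; the exo ortho path, 24.5 kcal/mol; the endo meta path, 25.9 kcal/mol; the exo meta path, 27.4 kcal/mol.

Now we take the pair that shares the new bonds C7-C3 and C9-O1. The barrier in electronic energy above the separated molecules at ωB97M-V/def2-TZVP//B3LYP-D3(BJ)/def2-SVP in the gas phase of the endo ortho path lies 2.9 kcal/mol below that of the exo ortho path. The endo ortho path is favoured over the exo ortho path, of the paths computed.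

Next we look inside the four transition states. For this, the charges are IAO charges and the bond orders are of Wiberg's kind, in the IAO basis, at B3LYP-D3(BJ)/def2-SVP. The transition state is central in all four paths. We read the forming bonds path by path. The two forming bonds have made 42% of their change in bond order on average at the transition state of the endo meta path, and the two forming bonds have made 44% of their change in bond order on average at the transition state of the endo ortho path. The two forming bonds have made 44% of their change in bond order on average at the transition state of the exo meta path, and the two forming bonds have made 41% of their change in bond order on average at the transition state of the exo ortho path.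

How evenly do the two forming bonds advance on each path? In rising order of the synchronicity at the transition state: the endo meta path, 0.80; the exo meta path, 0.88, and the exo ortho path, 0.90, about the same; the endo ortho path, 0.97. C9-C3 is further along than C7-O1 at the transition state of the endo meta path, whereas at the transition state of the endo ortho path, C9-O1 and C7-C3 are about equally far along.

Turning to the carbonyl oxygen, the optimised structures have O1 with a charge of -0.41 e at the transition state of the endo ortho path and O1 with a charge of -0.38 e at the transition state of the exo ortho path. The meta pair has O1 with a charge of -0.44 e at the transition state of the endo meta path and O1 with a charge of -0.42 e at the transition state of the exo meta path.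

Now we go on to the ring products. In rising order of the reaction energy in electronic energy between the separate, relaxed molecules of the two sides at ωB97M-V/def2-TZVP//B3LYP-D3(BJ)/def2-SVP in the gas phase: the exo meta path, -33.4 kcal/mol; the endo meta path, -30.1 kcal/mol; the exo ortho path, -27.9 kcal/mol; the endo ortho path, -26.6 kcal/mol. Does the reaction energy go along with the barrier across the four paths?

Among the four paths, the reaction energy between the separate, relaxed molecules of the two sides falls as the barrier in electronic energy above the separated molecules at ωB97M-V/def2-TZVP//B3LYP-D3(BJ)/def2-SVP in the gas phase rises.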